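Notes to self on the ring opening of `O=C1CCCN1`. What the forecaster could see: the two drawn structures, the list of bonds that change, the method and the medium. What it could not see: any energy, any length, any bond order from the calculation. Everything it said had to come off the drawing.

The drawing itself, with labels: `O=C1C[CH2:2][CH2:8][NH:5]1>>O=C(C[CH3:2])[NH+:5]=[CH-:8]`. The reactant is a ring of five atoms holding an amide. C8 sits next to N5 and carries H8, and C2 is its ring neighbour on the other side. In the step C2-C8 breaks, which opens the ring. C8-H8 breaks and C2-H8 forms, so the hydrogen moves from one carbon to its former neighbour. The product `[CH-:8]=[NH+:5]C(=O)C[CH3:2]` is an open chain. C2 now closes an ethyl end next to the carbonyl group, and C8 is drawn with a negative formal charge, bonded only to N5 and one hydrogen, while N5 is drawn positive. The three reacting atoms C2, C8 and H8 make a ring of three at the saddle point.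

Now the forecast. The forecaster reasoned that splitting a bond between two saturated carbons while shifting a hydrogen should be very costly. It reasoned that the carbon left on nitrogen would be a divalent centre supported only by the nitrogen lone pair. The forecaster argued that this lone pair would already be partly engaged with the carbonyl group, so that the product should lie at very high energy. From there the forecaster concluded that the barrier should come close to the energy of the product. The forecaster inferred that the transition state would be late. It therefore expected the ring carbon-carbon distance to be long and the migrating hydrogen to be close to its new carbon.

Next, what the calculation gives, geometry to begin with. At the start there is C2-C8 measuring 1.54 Å at the reactant end of the path and C8-H8 measuring 1.10 Å. The saddle point shows 1.29 Å for C2-H8 and 1.31 Å for C8-H8 and 2.22 Å for C2-C8 at the transition state. On the two contacts of the hydrogen, C2-H8 at the transition state, 1.29 Å, and C8-H8, 1.31 Å, are about the same.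

A convention before the bond orders: by bond order is meant the Wiberg bond order in the IAO basis, by charge the IAO charge, at B3LYP-D3(BJ)/def2-SVP. The calculation finds a C2-H8 bond order of 0.47 at the transition state and a C8-H8 bond order of 0.47, and next to them a C2-C8 bond order of 0.45. The link to nitrogen is also touched, with a C8-N5 bond order of 1.20. As an overall gauge, on average the three forming and breaking bonds stand at 52% of their change in bond order. The calculation also gives a synchronicity of 0.96 at the transition state, and the path has a single stage. For the charge on the carbon that stays with nitrogen, the calculation has C8 with a charge of -0.13 e at the reactant end of the path and then C8 with a charge of -0.28 e at the transition state.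

Then the energies, with their convention stated once: unless something else is named, an energy here is an electronic energy at ωB97M-V/def2-TZVP on geometries from B3LYP-D3(BJ)/def2-SVP in the gas phase, and a barrier is counted from the minimum at the reactant end of the path. The calculation gives a reaction energy of 61.8 kcal/mol in electronic energy between the minima at the two ends of the path at ωB97M-V/def2-TZVP//B3LYP-D3(BJ)/def2-SVP in the gas phase. For the height of the saddle point across the methods, the same saddle point gives a barrier in electronic energy above the minimum at the reactant end of the path in the gas phase of 88.3 kcal/mol at B3LYP-D3(BJ)/def2-SVP, 90.6 kcal/mol at M06-2X/def2-TZVP and 90.0 kcal/mol at ωB97M-V/def2-TZVP. At this last level, the barrier lies further above the energy of the product than the forecaster expected.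

Verdicts, item by item. On the height: the blind forecast of 88.0 kcal/mol for the barrier in electronic energy above the minimum at the reactant end of the path at ωB97M-V/def2-TZVP//B3LYP-D3(BJ)/def2-SVP in the gas phase came out 2.0 kcal/mol too low, which counts as a hit. On the new bond to hydrogen: the blind forecast of 1.30 Å for C2-H8 at the transition state came out 0.01 Å too long, which counts as a hit. On the opening ring bond: the forecast of 2.10 Å for C2-C8 came out 0.12 Å too short, which counts as a hit. On where the saddle point lies along the path: the blind forecast that the transition state would be late does not hold: the transition state is central.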